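`Fc1ccccc1[C:8]1=[CH:1][C@@H:3]2O[C@H:2]1[CH:6]=[CH:5]2`

In the reactant a fluorophenyl group sits on C8, and C8 carries a double bond to C1. C8 is also joined to C2, one of the two bridgehead carbons, while C1 is joined to the other, C3. An oxygen atom bridges C2 and C3. A two-carbon bridge spans the same bridgeheads, with C6 on C2 and C5 on C3, and a double bond joins C5 and C6. C1, C2, C3, C5 and C6 each carry one hydrogen atom, so the aryl group is the sole substituent on the cage. The reaction as drawn is `Fc1ccccc1[C:8]1=[CH:1][C@@H:3]2O[C@H:2]1[CH:6]=[CH:5]2>>Fc1ccccc1-[c:8]1[cH:1][cH:3]o[cH:2]1.[CH:5]#[CH:6]`. As drawn, from left to right, this step is a retro-Diels-Alder loss of an alkyne from a 7-oxanorbornadiene to a furan. Two bonds break, C3-C5 and C2-C6, and the five atoms C8, C1, C3, C2 and the oxygen stay behind as the furan ring, with the fluorophenyl group still on C8.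

From these structures the forecaster reasoned that both bonds should break in a single concerted stage through one transition state, with no intermediate. It judged that the gain of the furan ring would be opposed by the cost of generating the alkyne, so that the transition state should sit near the middle of the path. The forecaster argued that conjugation with the aryl group on C8 would favour C2-C6 lengthening ahead of C3-C5, probably a mistaken premise, since breaking C2-C6 first leaves that group on the middle carbon of an allyl unit, where conjugation helps little. It expected a barrier of the height typical for fragmentations driven by formation of such a ring.

For what follows, energies are given in electronic energy at B3LYP-D3(BJ)/def2-SVP in the gas phase, unless something else is named, and a barrier is counted from the minimum at the reactant end of the path. Likewise, by bond order is meant the Wiberg bond order in the IAO basis, by charge the IAO charge. Look at C3-C5 and C2-C6: 23% into the stretch of the path in which the bonds change, the electronic energy at B3LYP-D3(BJ)/def2-SVP in the gas phase stands at 22.4 kcal/mol above the minimum at the reactant end of the path; C3-C5 is 1.96 Å long (bond order 0.72), C2-C6 is 1.77 Å long (0.81).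

Where does the transition state lie? The transition state lies at 52% of the stretch of the path in which the bonds change. The blind forecast that the transition state would be central holds: judged by how far the bond changes have come, the transition state is central. The calculation gives the crest as a 36.6 kcal/mol barrier in electronic energy above the minimum at the reactant end of the path at B3LYP-D3(BJ)/def2-SVP in the gas phase. Beside it stands a 41.6 kcal/mol barrier in electronic energy above the minimum at the reactant end of the path at ωB97M-V/def2-TZVP//B3LYP-D3(BJ)/def2-SVP in the gas phase. For the height of the crest, the blind forecast of 30.0 kcal/mol for the barrier in electronic energy above the minimum at the reactant end of the path at B3LYP-D3(BJ)/def2-SVP in the gas phase came out 6.6 kcal/mol too low.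

How many stages does the path have? The blind forecast that the path would run in one stage holds: the path runs in one stage.

Do C3-C5 and C2-C6 change together or one after the other? C3-C5 is half changed at 43% of the stretch of the path in which the bonds change, and C2-C6 is half changed at 49% of that stretch. As to the sequence, the blind forecast that C2-C6 would change before C3-C5 along the path has the numbers leaning against it: they put C3-C5 ahead, though not by enough on every measure for a firm call.

Then, for C3-C5 and C2-C6, 99% into the stretch of the path in which the bonds change, the electronic energy at B3LYP-D3(BJ)/def2-SVP in the gas phase stands at 20.3 kcal/mol above the minimum at the reactant end of the path; C3-C5 is 2.67 Å long (bond order 0.05), C2-C6 is 2.57 Å long (0.05). At 99% of that stretch the path is not yet at its end: the energy there lies 9.2 kcal/mol above the minimum at the product end of the path. The calculation gives a reaction energy of 11.1 kcal/mol in electronic energy between the minima at the two ends of the path at B3LYP-D3(BJ)/def2-SVP in the gas phase.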